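In `[H]/N=[CH:2]\[O:9][NH:5]O` the carbon C2 carries a hydrogen, a double bond to an imine nitrogen and a single bond to the oxygen O9. O9 is in turn bonded to N5, and N5 bears a hydrogen and a hydroxyl group. The chain thus runs from C2 through O9 to N5.

What has to change to reach `[H]/N=[CH:2]\[N@@H+:5](O)[O-:9]`? In the product C2 is attached directly to N5, and O9 stays on N5 alone. So N5-C2 forms and C2-O9 breaks. N5 is now drawn with a positive formal charge and four neighbours, O9 with a negative one. The imine group and the hydroxyl group are drawn alike on both sides.

What shape does the passage take? C2 moves from one end of the oxygen-nitrogen link to the other, and at the saddle point the reacting atoms C2, O9 and N5 form a ring of three atoms. That saddle point and the minima on both sides of it were optimised at B3LYP-D3(BJ)/def2-SVP; every other level is applied to those structures as they stand.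

How high is the barrier, and how does its value differ from level to level? A convention comes before any answer: energies are given in electronic energy at B3LYP-D3(BJ)/def2-SVP in the gas phase, unless something else is named, and a barrier is counted from the minimum at the reactant end of the path.

What does the dispersion term contribute at the level of the optimisation? By the calculation, at B3LYP-D3(BJ)/def2-SVP, in electronic energy, the D3(BJ) dispersion term moves the barrier, counted from the minimum at the reactant end of the path, by 0.7 kcal/mol, which counts as about the same.

What does the step to the remaining level, with another name and another basis set, do to the number? Here in electronic energy in the gas phase, the change from B3LYP-D3(BJ)/def2-SVP to ωB97M-V/def2-TZVP//B3LYP-D3(BJ)/def2-SVP moves the barrier, counted from the minimum at the reactant end of the path, by 0.9 kcal/mol, which counts as about the same.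

And the barriers themselves? For this migration of C2, keeping the structures of the saddle point and of the minima on both sides as B3LYP-D3(BJ)/def2-SVP gave them, the barrier in electronic energy above the minimum at the reactant end of the path in the gas phase is 49.0 kcal/mol at B3LYP-D3(BJ)/def2-SVP, 49.7 kcal/mol at B3LYP/def2-SVP and 48.1 kcal/mol at ωB97M-V/def2-TZVP.

What separates the two minima? At the level of the optimisation the product end lies at a 20.8 kcal/mol reaction energy in electronic energy between the minima at the two ends of the path at B3LYP-D3(BJ)/def2-SVP in the gas phase.

With the dispersion term left out, the computed value is a 21.8 kcal/mol reaction energy in electronic energy between the minima at the two ends of the path at B3LYP/def2-SVP//B3LYP-D3(BJ)/def2-SVP in the gas phase.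

The remaining level yields a 21.7 kcal/mol reaction energy in electronic energy between the minima at the two ends of the path at ωB97M-V/def2-TZVP//B3LYP-D3(BJ)/def2-SVP in the gas phase.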